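The bonds to make and break in `N/[C:4](=[CH:7]/O)[CH2:3][C:1](=O)O>>N[C:4]([CH:7](O)[C:1](=O)O)=[CH2:3]`: C1-C7 forms, C3-C1 breaks. By its class are meant the steps of two public data sets, computed anew, that share its pattern of bonds formed, broken and changed in order between the same elements.

Now the reactant, atom by atom, for when I come back to this. It is an open chain of four carbons: C1 at one end, then C3, C4 and C7. C1 is the carbon of a carboxylic acid group, and C3 is its one carbon neighbour. C3 is a methylene carbon with two hydrogens, sitting between C1 and C4. C4 carries an amino group and is double-bonded to C7. C7, the other end of the chain, carries a hydroxyl group and one hydrogen. Neither molecule has a ring as drawn.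

The step takes the whole carboxylic acid group off C3 and puts it on C7, with C4 lying between those two carbons. C1 changes its carbon partner and keeps both of its oxygens. No hydrogen changes place: C3 keeps its two, C7 keeps its one. The amino group stays on C4 and the hydroxyl group stays on C7. At the saddle point the reacting atoms C1, C3, C4 and C7 form a ring of four atoms.

What is new in the product: C3-C4 rises to a double bond and C4-C7 drops to a single bond. C3 is now a methylene end of the chain, and C4 bears the amino group beside that new double bond. C7 now bears four different groups: hydroxyl, hydrogen, the carboxylic acid group and C4.

On geometries from B3LYP-D3(BJ)/def2-SVP throughout: electronic energies in the gas phase, with barriers from the minimum at the reactant end of the path. 57.7 kcal/mol at M06-2X/def2-TZVP, 56.9 kcal/mol at ωB97M-V/def2-TZVP: this step's barrier moves by -0.8 kcal/mol between the two. In its class, 808 steps computed alike, the same change comes to +0.4 kcal/mol in the median and to between -1.1 kcal/mol and +2.2 kcal/mol in eight of ten: this step lies inside that span. Between M06-2X/def2-TZVP and ωB97M-V/def2-TZVP the class's median move is small, +0.4 kcal/mol: on a next step of this class computed alike it is the allowance that counts: 1.8 kcal/mol around the barrier at M06-2X/def2-TZVP with the median added, as in eight of ten or more of these steps. This step's own sum, 58.1 kcal/mol, misses its barrier at ωB97M-V/def2-TZVP by 1.2 kcal/mol: within the allowance; with nothing added the two barriers lie 0.8 kcal/mol apart; this step is one of the 808 steps counted.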